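In `CCC(=O)[C:2]#[N+:3][S-:1]` the atoms C2, N3 and S1 form a chain: C2 is triply bonded to N3, which carries the formal positive charge, and S1 at the other end carries the formal negative charge. Bonded to C2 is the carbonyl carbon of a ketone group, and that carbon carries an ethyl group. The partner `[CH2:8]=[O:9]` brings a carbon-oxygen double bond, with C8 at one end and O9 at the other, and C8 bears hydrogens alone. The step as drawn is `CCC(=O)[C:2]#[N+:3][S-:1].[CH2:8]=[O:9]>>CCC(=O)[C:2]1=[N:3][S:1][O:9][CH2:8]1`. As drawn, from left to right, this step is a 1,3-dipolar cycloaddition of a nitrile sulfide to a carbonyl group. This way round is one of two ways in which these two partners could add; calculation alone does not settle which way such partners take in an experiment. Two bonds form, C2-C8 and S1-O9. C8-O9 drops to a single bond, and C2-N3 goes from a triple to a double bond. The product `CCC(=O)C1=NSOC1` holds a five-membered ring.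

How high is the saddle point between these ends, and from which starting point is that height taken? How much does the figure depend on the method applied to the same structures, and on a surrounding medium? For what comes next, unless the sentence names something else, read every energy as electronic energy at ωB97M-V/def2-TZVP on geometries from B3LYP-D3(BJ)/def2-SVP in the gas phase and every barrier as measured from the separated molecules. The saddle point presents a 12.2 kcal/mol barrier above the separated molecules, in electronic energy at ωB97M-V/def2-TZVP//B3LYP-D3(BJ)/def2-SVP in the gas phase. The two partners also form a complex, a minimum at the reactant end of the path, and that minimum is a starting point of its own. The same saddle point then carries an 18.5 kcal/mol barrier above the complex of the two partners, in electronic energy at ωB97M-V/def2-TZVP//B3LYP-D3(BJ)/def2-SVP in the gas phase. The distance between the two starting points can also be stated on the geometries' own level of theory. Counted from the complex of the two partners the barrier in electronic energy at B3LYP-D3(BJ)/def2-SVP in the gas phase is 8.1 kcal/mol higher than counted from the separated molecules. One caution: in a basis of this size each partner borrows the other's basis functions once the two are close, which lowers the complex and the transition state by a few kcal/mol against the separated molecules (basis-set superposition).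

A comparison across methods needs fixed structures, and here they stay fixed. Level after level on the same structures (the saddle point and the minima on both sides, from B3LYP-D3(BJ)/def2-SVP), the barrier in electronic energy above the separated molecules in the gas phase reads 7.6 kcal/mol at B3LYP-D3(BJ)/def2-SVP, 13.0 kcal/mol at M06-2X/6-311+G(d,p), 7.5 kcal/mol at PBE0-D3(BJ)/def2-TZVP, 13.4 kcal/mol at ωB97X-D/def2-TZVP and 12.2 kcal/mol at ωB97M-V/def2-TZVP. Each method can also be set against the geometries' own level. Taking the methods in turn, in electronic energy in the gas phase, the change from B3LYP-D3(BJ)/def2-SVP to M06-2X/6-311+G(d,p)//B3LYP-D3(BJ)/def2-SVP raises the barrier, counted from the separated molecules, by 5.4 kcal/mol. For the next method in the row, in electronic energy in the gas phase, the change from B3LYP-D3(BJ)/def2-SVP to PBE0-D3(BJ)/def2-TZVP//B3LYP-D3(BJ)/def2-SVP moves the barrier, counted from the separated molecules, by 0.1 kcal/mol: the two values count as about the same. The last comparison of this sort concerns the remaining method: in electronic energy in the gas phase, the change from B3LYP-D3(BJ)/def2-SVP to ωB97X-D/def2-TZVP//B3LYP-D3(BJ)/def2-SVP raises the barrier, counted from the separated molecules, by 5.8 kcal/mol.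

The final variation surrounds the molecules with a continuum, with two models for each of two solvents. For the first solvent, at B3LYP-D3(BJ)/def2-SVP, in electronic energy, a conductor-like polarizable continuum model of acetonitrile in place of the gas phase raises the barrier, counted from the separated molecules, by 1.5 kcal/mol. With the second model for that solvent, at B3LYP-D3(BJ)/def2-SVP, in electronic energy, the SMD (solvation model based on density) continuum model of acetonitrile in place of the gas phase raises the barrier, counted from the separated molecules, by 1.2 kcal/mol. Turning to the other solvent, at B3LYP-D3(BJ)/def2-SVP, in electronic energy, a conductor-like polarizable continuum model of toluene in place of the gas phase moves the barrier, counted from the separated molecules, by 0.8 kcal/mol: the two values count as about the same. Its second model brings the last of these comparisons: at B3LYP-D3(BJ)/def2-SVP, in electronic energy, the SMD (solvation model based on density) continuum model of toluene in place of the gas phase moves the barrier, counted from the separated molecules, by 0.7 kcal/mol: the two values count as about the same.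

Where does the step lead? The step has a -16.6 kcal/mol reaction energy between the minima at the two ends of the path, in electronic energy at B3LYP-D3(BJ)/def2-SVP in the gas phase. The path shows a -30.5 kcal/mol reaction energy between the minima at the two ends of the path, in electronic energy at ωB97M-V/def2-TZVP//B3LYP-D3(BJ)/def2-SVP in the gas phase.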